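`[H]/[N:1]=[C:8](/NN)O[CH2:6][CH2:7][CH3:3]`

Let us draw the ring in which the bonds change: N1, H3, C3, C7, C6, C8, and back to N1. At the saddle point these reacting atoms form a ring of six atoms. The starting material is `[H]/[N:1]=[C:8](/NN)O[CH2:6][CH2:7][CH3:3]`, with a propyl chain held through oxygen on the imine carbon C8, and H3 on the chain's terminal carbon C3.

We walk round the ring bond by bond. H3 leaves its carbon, so C3-H3 breaks. The imine nitrogen takes it up, so N1-H3 forms. In the middle of the chain, C6-C7 breaks. That sets C3 and C7 free as a pair, and C7-C3 rises to a double bond; this fragment is the ethylene, `C=C`. C6 is still held by the oxygen, and now C6-C8 forms. Oxygen, C6 and C8 are then joined to one another, so a three-membered ring closes in the product `NN[C:8]1([NH2:1])O[CH2:6]1`. Meanwhile C8-N1 drops to a single bond, and N1 ends as an amino group.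

So two bonds break, two bonds form, and two change their order, all in the same step. What we want to know next is how high the saddle point lies, and how the number differs from one level of theory to another. The saddle point and the minima on both sides were optimised once; each other level is a single point on those geometries.

Before any energy goes on the board we fix our convention: the level is B3LYP-D3(BJ)/def2-SVP in the gas phase and the energies are given in electronic energy, unless something else is named; a barrier is counted from the minimum at the reactant end of the path.

For the height of this saddle point, the barrier in electronic energy above the minimum at the reactant end of the path in the gas phase, always with the saddle point and the minima on both sides as optimised at B3LYP-D3(BJ)/def2-SVP, comes to 93.0 kcal/mol at B3LYP-D3(BJ)/def2-SVP, 96.0 kcal/mol at M06-2X/def2-TZVP and 97.1 kcal/mol at ωB97M-V/def2-TZVP.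

What does the step cost from end to end? We write a 46.5 kcal/mol reaction energy in electronic energy between the minima at the two ends of the path at B3LYP-D3(BJ)/def2-SVP in the gas phase. Beside it goes a 42.0 kcal/mol reaction energy in electronic energy between the minima at the two ends of the path at M06-2X/def2-TZVP//B3LYP-D3(BJ)/def2-SVP in the gas phase. Third in the column stands a 41.9 kcal/mol reaction energy in electronic energy between the minima at the two ends of the path at ωB97M-V/def2-TZVP//B3LYP-D3(BJ)/def2-SVP in the gas phase.

Now the shifts against the geometry's own level, in the same order. In electronic energy in the gas phase, the change from B3LYP-D3(BJ)/def2-SVP to M06-2X/def2-TZVP//B3LYP-D3(BJ)/def2-SVP raises the barrier, counted from the minimum at the reactant end of the path, by 3.1 kcal/mol. In electronic energy in the gas phase, the change from B3LYP-D3(BJ)/def2-SVP to ωB97M-V/def2-TZVP//B3LYP-D3(BJ)/def2-SVP raises the barrier, counted from the minimum at the reactant end of the path, by 4.2 kcal/mol.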